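Begin with what the drawing of `CO/[CH:4]=[CH:3]/[CH2:7][O:6][C:8](C)=[CH2:9]` shows, and ask what it commits us to. C4 carries a methoxy group and is doubly bonded to C3. C3 is joined to the methylene carbon C7, and C7 to the oxygen O6. O6 is bonded to C8, which carries a methyl group and a double bond to the methylene end C9. C4 and C9 are the two ends of this chain of six atoms.

What must happen in the step `CO/[CH:4]=[CH:3]/[CH2:7][O:6][C:8](C)=[CH2:9]>>CO[C@H:4]([CH2:9][C:8](C)=[O:6])[CH:3]=[CH2:7]`? The new bond C9-C4 forms and O6-C7 breaks. C8-O6 rises to a double bond, C7-C3 rises to a double bond, C9-C8 drops to a single bond and C3-C4 drops to a single bond. Both rival paths make and break exactly these bonds, and in each the reacting atoms form a ring of six atoms at the transition state. What then separates them? A name: one path goes through a chair, the other through a boat. The chair leads to `[CH2:7]=[CH:3][C@@H:4]([CH2:9][C:8](C)=[O:6])OC` and the boat to `[CH2:7]=[CH:3][C@H:4]([CH2:9][C:8](C)=[O:6])OC`, and as drawn these two are mirror images, but the configuration shown at C4 is arbitrary, since each path gives both enantiomers.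

Is a name enough to separate two barriers? The forecaster reasoned that the chair would stagger its six atoms, while it thought that the boat would eclipse its ends across the ring. The forecaster judged that the methoxy group on C4 would lower both barriers by a similar amount. The forecaster argued that the methyl group on C8 would act about equally on both paths. The forecaster expected that the chair transition state would lie below the boat, and it guessed a value for the gap between them.

What follows is electronic energy at ωB97M-V/def2-TZVP on geometries from B3LYP-D3(BJ)/def2-SVP in the gas phase wherever nothing else is named, with each barrier counted from the reactant at its lowest located minimum. The blind forecast that the chair path would have the lower barrier holds: the barrier in electronic energy above the reactant at its lowest located minimum at ωB97M-V/def2-TZVP//B3LYP-D3(BJ)/def2-SVP in the gas phase on the chair path, 32.9 kcal/mol, is lower than that on the boat path, 35.2 kcal/mol. Now the margin between the two. The blind forecast of 4.0 kcal/mol for the gap by which the chair path would lie below the other, both barriers taken in electronic energy above the reactant at its lowest located minimum at ωB97M-V/def2-TZVP//B3LYP-D3(BJ)/def2-SVP in the gas phase, came out 1.7 kcal/mol too large, which counts as a hit.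

Taken as a difference, the barrier in electronic energy above the reactant at its lowest located minimum at ωB97M-V/def2-TZVP//B3LYP-D3(BJ)/def2-SVP in the gas phase of the boat path lies 2.3 kcal/mol above that of the chair path. With that gap, the chair path is favoured over the boat path, of the paths computed. Does the gap have a counterpart on the product side? The reaction energy in electronic energy between the separate, relaxed molecules of the two sides at ωB97M-V/def2-TZVP//B3LYP-D3(BJ)/def2-SVP in the gas phase on the chair path, -16.1 kcal/mol, and that on the boat path, -16.1 kcal/mol, are about the same. How does the geometry's own level place the two barriers? The barrier in electronic energy above the reactant at its lowest located minimum at B3LYP-D3(BJ)/def2-SVP in the gas phase on the chair path, 27.0 kcal/mol, is lower than that on the boat path, 28.6 kcal/mol.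

Next, the transition states themselves, where the two changing sigma bonds can be measured. The chair structure has lengths of 2.36 Å for C9-C4 and 2.01 Å for O6-C7 at the chair transition state. The boat structure has lengths of 2.44 Å for C9-C4 and 2.07 Å for O6-C7 at the boat transition state. How far has each bond come? Bond orders can answer that, and bond orders are Wiberg bond orders in the IAO basis, at B3LYP-D3(BJ)/def2-SVP. O6-C7 is further along than C9-C4 at the chair transition state, and O6-C7 is further along than C9-C4 at the boat transition state. Set side by side, the two paths are about the same in the share of its change in bond order that C9-C4 has made and the share of its change in bond order that O6-C7 has made, all at the transition state. And where does each saddle point stand between reactant and product? The transition state is central in both paths.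

Does the C9-C4 distance at the transition state go along with the barrier here?

In this pair the lower barrier in electronic energy above the reactant at its lowest located minimum at ωB97M-V/def2-TZVP//B3LYP-D3(BJ)/def2-SVP in the gas phase goes with the shorter C9-C4 distance at the transition state.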